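Student: When I quote a barrier for this fragmentation, how far does the number depend on the level I name with it?

Tutor: Start with the molecule, `[H]/N=[CH:7]/[CH:9](C)[CH2:4][CH:6]=O`. C9 is the branching carbon of the chain. It carries a methyl group, and it is bonded on one side to C7, the carbon of the imine group, and on the other side to C4, a methylene carbon. C4 in turn holds C6, the carbon of the aldehyde group. So the imine carbon and the aldehyde carbon are kept apart by the two saturated carbons C9 and C4.

Now look at the products, `C[CH:9]=[CH2:4]` and `[H]/N=[CH:7]/[CH:6]=O`. In the second of them C7 and C6 are direct neighbours, so the C6-C7 bond forms. To set the two pieces free, C9-C7 breaks and C4-C6 breaks. What remains of the chain is propene, in which C9-C4 rises to a double bond. The four carbons C6, C7, C9 and C4 are the reacting atoms, and at the saddle point they form a ring of four atoms.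

Two bonds between carbon atoms are given up in the same step, and one new bond plus one new double bond are received in return. How high is the saddle point above the reactant? How does the energy of the two fragments compare with that of the chain? And what becomes of both answers when the level is changed?

Before any energy, the convention: barriers are counted from the minimum at the reactant end of the path; unless something else is named they are given in electronic energy, in the gas phase, at B3LYP-D3(BJ)/def2-SVP. The geometries come from B3LYP-D3(BJ)/def2-SVP, and there the step has a barrier in electronic energy above the minimum at the reactant end of the path at B3LYP-D3(BJ)/def2-SVP in the gas phase that comes to 81.2 kcal/mol. The fragments are reached with a reaction energy of 25.1 kcal/mol in electronic energy between the minima at the two ends of the path at B3LYP-D3(BJ)/def2-SVP in the gas phase.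

Now come the single points. One of them yields a barrier in electronic energy above the minimum at the reactant end of the path at M06-2X/def2-TZVP//B3LYP-D3(BJ)/def2-SVP in the gas phase that comes to 82.0 kcal/mol. Set against the geometry's own level, in electronic energy in the gas phase, the change from B3LYP-D3(BJ)/def2-SVP to M06-2X/def2-TZVP//B3LYP-D3(BJ)/def2-SVP moves the barrier, counted from the minimum at the reactant end of the path, by 0.8 kcal/mol, which counts as about the same. For the two ends of the path this level has a reaction energy of 25.0 kcal/mol in electronic energy between the minima at the two ends of the path at M06-2X/def2-TZVP//B3LYP-D3(BJ)/def2-SVP in the gas phase.

The remaining level assigns the step a barrier in electronic energy above the minimum at the reactant end of the path at ωB97M-V/def2-TZVP//B3LYP-D3(BJ)/def2-SVP in the gas phase that comes to 83.0 kcal/mol. It comes with a reaction energy of 25.4 kcal/mol in electronic energy between the minima at the two ends of the path at ωB97M-V/def2-TZVP//B3LYP-D3(BJ)/def2-SVP in the gas phase. As for the shift, in electronic energy in the gas phase, the change from B3LYP-D3(BJ)/def2-SVP to ωB97M-V/def2-TZVP//B3LYP-D3(BJ)/def2-SVP raises the barrier, counted from the minimum at the reactant end of the path, by 1.8 kcal/mol.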